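`CCOc1cccc([C:6]#[N+:1][S-:2])c1.Br[C:5]#[CH:3]>>CCOc1cccc(-[c:6]2[n:1][s:2][c:5](Br)[cH:3]2)c1`

`COCc1cccc([C:6]#[N+:1][S-:2])c1.Br[C:5]#[CH:3]>>COCc1cccc(-[c:6]2[n:1][s:2][c:5](Br)[cH:3]2)c1`

As drawn, from left to right, either reaction is a 1,3-dipolar cycloaddition of a nitrile sulfide to an alkyne.

The single change between the two structures is the side group on the benzene ring: the ethoxy member has its oxygen bonded straight to a ring carbon, with an ethyl chain on that oxygen, and the methoxymethyl member has a methylene carbon on that ring carbon, then the oxygen, then a methyl. The two groups hold the same atoms in a different order. Everything else is the same in both members. The nitrile sulfide is a benzene ring carrying the chain C6, N1, S2, drawn with a triple bond C6-N1, a positive charge on N1 and a negative charge on S2. Its partner is bromoethyne, where C5 carries the bromine, C3 carries the hydrogen and a triple bond joins the two as C3-C5. Two bonds form: C6-C3 and S2-C5. The nitrogen-sulfur bond stays in place, and no bond breaks outright. The side group stands meta to the ring carbon that carries C6. It sits neither on an atom that gains a bond nor next to one, but further off on the ring. Each product is an isothiazole, a five-membered ring of one sulfur, one nitrogen and three carbons. In it C6 carries the substituted benzene ring, C3 the hydrogen and C5 the bromine.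

Two barriers that lie 1.0 kcal/mol or less apart count as too close to call; all barriers here come from one level, B3LYP-D3(BJ)/def2-SVP, in the gas phase; both kinds of energy are asked on one set of geometries, optimised at B3LYP-D3(BJ)/def2-SVP, with the harmonic frequencies from there; the zero of both barriers is the separated molecules; the free energies are for 298.15 K, each molecule taken as an ideal gas at 1 atm; from two separated molecules a barrier in free energy also counts the free motion that is lost when the two move as one at the saddle point, which the electronic energy leaves out.

The barriers in electronic energy are 8.8 kcal/mol for the ethoxy member and 7.9 kcal/mol for the methoxymethyl member; with 0.9 kcal/mol between the two, the barriers are too close to call.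

In free energy, the ethoxy member has a barrier of 19.9 kcal/mol and the methoxymethyl member one of 18.8 kcal/mol: the two lie 1.1 kcal/mol apart, and the methoxymethyl member has the lower barrier.

With the change of the kind of energy the ethoxy member's barrier moves by +11.1 kcal/mol and the methoxymethyl member's by +10.9 kcal/mol; the gap, the methoxymethyl member's barrier less the ethoxy member's, goes from -0.9 kcal/mol to -1.1 kcal/mol: a move of 0.2 kcal/mol.

With 312 pairs of 247 reactions of this class counted, a single barrier moves by a median of 11.5 kcal/mol, the gap of a pair by a median of 0.4 kcal/mol, signs left aside; eight of ten gaps keep within 1.0 kcal/mol; 99 of the pairs have a gap that is called in electronic energy: in free energy the order is kept in 73 of these, turned round in none and too close to call in 26; this pair is among those counted.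

Turning to a further pair of the class, the estimate of the gap in free energy is the gap in electronic energy, to within 1.0 kcal/mol in eight cases of ten; a single barrier is another matter: its median move, 11.5 kcal/mol, is at least twice the gap's, 0.4 kcal/mol; these numbers leave aside how near the harmonic treatment comes to the truth.

For this pair the gap's move is 0.2 kcal/mol: within the 1.0 kcal/mol of eight in ten; too close to call in electronic energy, the pair's order is called in free energy: the methoxymethyl member has the lower barrier.

How often such an estimate holds was counted on some computed cases of the class; for further cases it may hold less often.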